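In `[CH:3]#[N+:7][CH2-:1].CN(C)C(=O)[C:5](C)=[CH2:4]>>CN(C)C(=O)[C@@:5]1(C)[CH:3]=[N:7][CH2:1][CH2:4]1`, the groups at the reacting atoms can be read off directly: C5 carries a methyl group and a dimethylamide group, whereas C4, its partner in the alkene `[CH2:4]=[C:5](C)C(=O)N(C)C`, is a methylene end. As drawn, from left to right, this step is a 1,3-dipolar cycloaddition of a nitrile ylide to an alkene. The nitrile ylide `[CH:3]#[N+:7][CH2-:1]` is a chain of three heavy atoms: C3 bears one hydrogen and is triple-bonded to N7, which carries the formal positive charge, and N7 is singly bonded to C1, a methylene carbon with the formal negative charge. The product side holds one neutral molecule, `CN(C)C(=O)[C@@:5]1(C)[CH:3]=[N:7][CH2:1][CH2:4]1`, with a ring of five atoms, four of them carbon and one nitrogen. Two bonds form: C3-C5 joins the hydrogen-bearing end of the ylide to the substituted alkene carbon, and C1-C4 joins the methylene end of the ylide to the methylene end of the alkene. The double bond of the alkene is gone: C5-C4 drops to a single bond. The triple bond of the ylide is gone as well, and a double bond joins C3 and N7 in the ring. C5 has four carbon neighbours on the product side and is drawn with one defined configuration.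

A reaction energy is the difference between the separate, relaxed molecules of the two sides; electronic energies in the gas phase are used throughout; one set of geometries, optimised at B3LYP-D3(BJ)/def2-SVP, serves both levels. At B3LYP/def2-SVP this step's reaction energy is -59.7 kcal/mol; at B3LYP-D3(BJ)/def2-SVP it is -67.4 kcal/mol; that is a shift of -7.7 kcal/mol. Over 262 counted steps of this class, shifts run from -9.0 kcal/mol to -6.1 kcal/mol in eight cases of ten, with a median of -7.4 kcal/mol; this step is among those counted and lies inside that span. For a further step of this class, the estimate of the reaction energy at B3LYP-D3(BJ)/def2-SVP is the value at B3LYP/def2-SVP less 7.4 kcal/mol; 1.6 kcal/mol is the margin (how far that span reaches from its median); what the margin covers is the shift's spread among the counted steps, not the error of either level. On this step: -59.7 kcal/mol less 7.4 kcal/mol gives -67.1 kcal/mol; at B3LYP-D3(BJ)/def2-SVP the calculation gives -67.4 kcal/mol; the difference, 0.3 kcal/mol, is inside the margin.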